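Bonds to track in `O=[C:6]1[CH2:1][C@@:7](c2cc(F)cc(F)c2)(C(F)(F)F)[O:3]1>>O=[C:6]=[O:3].Fc1cc(F)cc([C:7](C(F)(F)F)=[CH2:1])c1`: C1-C6 breaks, C7-O3 breaks, C1-C7 rises to a double bond, O3-C6 rises to a double bond. The step drawn here, read from left to right, is a loss of carbon dioxide from a beta-lactone ([2+2] cycloreversion to an alkene).

Note to self: nothing new gets joined here. No pair of atoms that starts unbonded ends up bonded, and all four labels belong to one ring of the reactant, so draw that ring and the bookkeeping is done.

The reactant, `O=[C:6]1[CH2:1][C@@:7](c2cc(F)cc(F)c2)(C(F)(F)F)[O:3]1`, holds a four-membered lactone ring. Walking round it: C6 is the carbonyl carbon, C1 is the methylene carbon joined to C6, C7 is the carbon joined to C1, and O3 is the ring oxygen, bonded to C7 and closing back onto C6. The bonds that break, C1-C6 and C7-O3, sit opposite each other in that ring, and the two that rise to double bonds, C1-C7 and O3-C6, are the other opposite pair.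

What sits on the reacting atoms, as drawn. C6 bears the carbonyl oxygen outside the ring, an atom with no label of its own. C1 bears two hydrogens and nothing else. O3 bears nothing beyond its two ring bonds. C7 carries all the substitution: a trifluoromethyl group and a phenyl ring with fluorine on both meta positions. With C1 and O3 as its other two neighbours, C7 has four different groups and is the one stereocentre of the drawing. It has no hydrogen.

The products come straight from cutting the ring across. One fragment is `O=[C:6]=[O:3]`: C6 with O3 on one side and the old carbonyl oxygen on the other. The second is `Fc1cc(F)cc([C:7](C(F)(F)F)=[CH2:1])c1`, an alkene whose C1 is a methylene end with its two hydrogens and whose C7 still carries the trifluoromethyl group and the difluorophenyl ring. With its double bond to C1, C7 is no longer a stereocentre. No hydrogen moves, and the bonds to the fluorines and the phenyl ring stay off the list of changes.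

How far a bond has come means the share that it has made of its change in Wiberg bond order between the path's two ends; energies are electronic, at B3LYP-D3(BJ)/def2-SVP, in the gas phase, counted from the minimum at the reactant end of the path. 39.3 kcal/mol up to the saddle point, -14.9 kcal/mol from end to end of the path. At the saddle point C1-C6 measures 1.74 Å (bond order 0.60) and C7-O3 measures 2.21 Å (bond order 0.17). 59%: so far, on the mean, the two breaking bonds have come at the saddle point; over 142 steps of the class, computed alike, the median is 59%, and the middle eight tenths run from 57% to 60%: this step lies at that median. Up to a reaction energy of -14.7 kcal/mol, their median, these steps make up the more downhill half, with saddle points at a median of 59%; the other half at 59%: within a point of each other: in this class the two halves do not part; this step is of the more downhill half. The 87 classes computed alike, cut in three by their median reaction energies: in the most downhill third (-107.9 kcal/mol to -31.5 kcal/mol) the classes' saddle points lie at a median of 27%, in the middle third at 39%, in the third at the uphill end (-9.5 kcal/mol to +39.7 kcal/mol) at 51%; this step's class, at -14.7 kcal/mol, is of the middle third; for related steps textbooks know this direction, the more downhill the earlier the saddle point, as the Hammond postulate. Over the steps of this step's class the bond in C1-C6's place is the further along at the saddle point in 0 of every 100, the one in C7-O3's place in 98; in 2 the two are level or no call can be made; in this step C7-O3 is the further along. On a next step of this step's class allow for 2 points to either side of the class's median: eight of ten or more of its steps lie within that. B3LYP-D3(BJ)/def2-SVP puts this step's barrier too low: on the same geometries ωB97M-V/def2-TZVP gives 47.4 kcal/mol.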